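Notes to self on the ring opening of `O=C1N[CH2:1][CH2:5][NH:3]1` to `O=C(N[CH3:1])[NH+:3]=[CH-:5]`. Start with what sits where. The reactant is a ring of five atoms: a carbonyl carbon flanked by two nitrogens, and two methylene carbons, C1 and C5, that close the ring. C1 hangs on the unlabelled nitrogen, C5 on N3, and H5 starts on C5. The carbonyl group is not attached to either reacting carbon; a nitrogen stands in between on each side. Nothing else takes part: one molecule, no partner.

Reading across the arrow: C1-C5 breaks, which opens the ring. C5-H5 breaks and C1-H5 forms, so C1 ends up as a methyl group on its nitrogen. C5 keeps one hydrogen and is drawn with a formal negative charge, N3 with a formal positive charge, and C5-N3 rises to a double bond. The reacting atoms C1, H5 and C5 make a ring of three atoms at the transition state: the hydrogen crosses the same carbon-carbon link that is being cut.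

What would one expect from the structures alone? The forecaster reasoned that the urea core does not conjugate with the ring's carbon-carbon link and so would not ease its cleavage. It thought the charge-separated product should lie high in energy, so the transition state should look like the product, meaning late. The forecaster argued that an unassisted cleavage of a saturated carbon-carbon link tied to a hydrogen shift should cost much more than ordinary rearrangements. On sequence, the forecaster pictured the skeleton stretching with the old bond to hydrogen loosening in the same motion, and it reasoned that C1 could take H5 only once the fragments had turned toward each other. So C5-H5 was expected to change before C1-H5. The path was expected to split into two stages, skeletal cleavage and then the hydrogen settling on C1.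

Now along the path. Conventions, once: barriers are counted from the minimum at the reactant end of the path; unless something else is named they are given in electronic energy, in the gas phase, at B3LYP-D3(BJ)/def2-SVP; the bond orders are of Wiberg's kind, in the IAO basis.

Where do the three atoms stand near the start of the bond-changing stretch? Look at how long the ring link is and on which carbon H5 sits: at 3% of the stretch of the path in which the bonds change the electronic energy at B3LYP-D3(BJ)/def2-SVP in the gas phase is 49.1 kcal/mol above the minimum at the reactant end of the path, with C1-H5 at 2.14 Å (bond order 0.01), C5-H5 at 1.10 Å (0.94), C1-C5 at 2.04 Å (0.85).

Next question: where is the top? The calculation gives that the transition state comes at 43% of the stretch of the path in which the bonds change. On its position: the blind forecast that the transition state would be late does not hold: judged by how far the bond changes have come, the transition state is central.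

How high is it? The calculation gives a barrier of 87.2 kcal/mol in electronic energy above the minimum at the reactant end of the path at B3LYP-D3(BJ)/def2-SVP in the gas phase. The single-point check on the same geometry gives a barrier of 90.1 kcal/mol in electronic energy above the minimum at the reactant end of the path at ωB97M-V/def2-TZVP//B3LYP-D3(BJ)/def2-SVP in the gas phase. On the height: the blind forecast of 85.0 kcal/mol for the barrier in electronic energy above the minimum at the reactant end of the path at B3LYP-D3(BJ)/def2-SVP in the gas phase came out 2.2 kcal/mol too low.

Do the bonds go one by one? For the hydrogen's two bonds, C5-H5 reaches half of its change at 45% of the stretch of the path in which the bonds change, and C1-H5 reaches half of its change at 45% of that stretch. For the ring link, C1-C5 reaches half of its change at 41% of that stretch. On the sequence: the blind forecast that C5-H5 would change before C1-H5 along the path stays open: the calculation does not settle it. On the shape of the path: the forecast that the path would run in two stages does not hold: the path has a single stage.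

Finally the product end of the stretch. Look at where H5 sits now and at the gap between the two carbons: at 96% of the stretch of the path in which the bonds change the electronic energy at B3LYP-D3(BJ)/def2-SVP in the gas phase is 71.9 kcal/mol above the minimum at the reactant end of the path, with C1-H5 at 1.11 Å (bond order 0.89), C5-H5 at 1.91 Å (0.07), C1-C5 at 2.58 Å (0.05).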